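`CCC(=O)[C:2]1=[CH:4][O:7][C:3]1(C)C>>CCC(=O)[C:2]([CH:4]=[O:7])=[C:3](C)C`

`C[C:3]1(C)[O:7][CH:4]=[C:2]1c1ccoc1>>C[C:3](C)=[C:2](c1ccoc1)[CH:4]=[O:7]`

The two reactions shown share their class: either one, taken from left to right as drawn, is a four-electron ring opening of a 2H-oxete.

One swap separates the two: the group on C2, a propanoyl group in the propanoyl member and a 3-furyl group in the 3-furyl member. Left-hand side of each: a four-membered ring with one oxygen in it. Going round the ring: C2, C4, O7, C3 and back to C2, with two methyl groups on C3 and a double bond between C2 and C4. Right-hand side of each: the ring is gone, and an open chain stands in its place, with C4 and O7 forming an aldehyde group. The bond changes are the same in both members. O7-C3 breaks. O7-C4 rises to a double bond. C2-C3 rises to a double bond. C4-C2 drops to a single bond. Now the changed group. The propanoyl member has it bound to C2 through its carbonyl carbon, the 3-furyl member through a carbon of the furan ring. On the left-hand side, C2 is a ring atom that carries this group directly. On the right-hand side, the group is still on C2, now a chain atom between the aldehyde carbon C4 and C3. On both sides the group stands directly on an atom whose bonds change, and O7-C3 starts at the neighbouring atom C3.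

Both reaction energies are defined alike: the difference between the reactant and the product, each at its lowest located minimum, with the left-hand side subtracted; the structures of reactants and products were optimised once, in the gas phase, and both media use them; the four reaction energies are electronic energies, computed at B3LYP-D3(BJ)/def2-SVP; which member has the lower, that is the more negative, reaction energy is said only for differences above 1.0 kcal/mol. In the gas phase, -16.0 kcal/mol is computed as the reaction energy of the propanoyl member, -20.0 kcal/mol as that of the 3-furyl member; the 3-furyl member's reaction energy is the lower of the two, by 4.0 kcal/mol. In a conductor-like polarizable continuum model of toluene the propanoyl member shows a reaction energy of -16.5 kcal/mol, the 3-furyl member one of -20.1 kcal/mol; the two differ by 3.6 kcal/mol, with the 3-furyl member the lower. The difference, the 3-furyl member's reaction energy less the propanoyl member's, is itself a reaction energy: that of a formal exchange, the 3-furyl member's reaction run forwards and the propanoyl member's run backwards. Putting the conductor-like model of toluene in place of the gas phase shifts the propanoyl member's reaction energy by -0.5 kcal/mol and the 3-furyl member's by -0.1 kcal/mol; the difference between the two changes by 0.4 kcal/mol, from -4.0 kcal/mol to -3.6 kcal/mol. Within the class (368 counted pairs from 264 reactions), the median sizes are 0.5 kcal/mol for the shift of a reaction energy and 0.3 kcal/mol for the change of a difference; in eight pairs out of ten the change stays at 0.6 kcal/mol or less; ranking is possible in the gas phase for 303 pairs: in the conductor-like model of toluene the ranking comes out the same in 295, opposite in none, too close to call in 8; this pair was itself counted. If the pair is a new one of this class, take the difference in the conductor-like model of toluene to be its value in the gas phase: within 0.6 kcal/mol of that value eight times out of ten; in 295 of the 303 ranked pairs the lower member stays the same; for a single reaction energy the median shift is 0.5 kcal/mol, above the difference's 0.3 kcal/mol yet under two times that; agreement between the two settings is counted; the accuracy of the continuum model is a separate matter. This pair's own difference changes by 0.4 kcal/mol between the two settings, within the rule's 0.6 kcal/mol; the ranking is the same both times: the 3-furyl member lies lower in the gas phase and in the conductor-like model of toluene.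

How often such an estimate holds was counted on some computed cases of the class; for further cases it may hold less often.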